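`C=[C:7]([C:4](N)=O)/[C:3](O)=[CH:6]\C`

Question: what does replacing the hydroxy group on C3 by an amino group do to the shift of the carboxamide carbon C4 from C7 to C6?

Read the structures as drawn. The hydroxy member is `C=[C:7]([C:4](N)=O)/[C:3](O)=[CH:6]\C` and gives `C=[C:7]=[C:3](O)[C@@H:6](C)[C:4](N)=O`; the amino member is `C=[C:7]([C:4](N)=O)/[C:3](N)=[CH:6]\C` and gives `C=[C:7]=[C:3](N)[C@@H:6](C)[C:4](N)=O`. In each reactant C7 bears a methylene end and the carboxamide carbon C4, and it is bonded to C3. C3 bears the varied group and is doubly bonded to C6, which bears a methyl group and a hydrogen. Between reactant and product C4-C6 forms and C4-C7 breaks. C3-C7 rises to a double bond, and C3-C6 drops to a single bond. The reacting atoms form a ring of four atoms at the transition state. The varied group sits on C3, an atom that neither gains nor loses a bonding partner but is next to both C6 and C7.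

The forecaster reasoned that the carbonyl carbon is electrophilic and that the shift would have polar character. It pictured C6 pushing electron density toward C4, with positive character expected to build at C3. The forecaster argued that the heteroatom's lone pair could take up that charge and that nitrogen would be the stronger donor. The amino member was therefore expected to have the lower barrier. The forecaster thought that the hydroxy group would donate too and that conjugation in both reactants would trim the difference, so the gap should be moderate.

A word on the energies: unless something else is named, an energy here is an electronic energy at B3LYP-D3/TZVP in the gas phase, and a barrier is counted from the reactant as the data set optimised it on its own. The energies are the RGD1 data set's own, at B3LYP-D3/TZVP; the set assigned each saddle point to its reaction with a trained classifier and reports no path followed from any of them at a DFT level; bond orders and charges are ours, at B3LYP-D3(BJ)/def2-SVP on the data set's geometries. On which member lies below: the blind forecast that the amino member would have the lower barrier holds: the barrier in electronic energy at B3LYP-D3/TZVP in the gas phase (above the reactant as the data set optimised it on its own) for the hydroxy member, 80.3 kcal/mol, is higher than that for the amino member, 70.4 kcal/mol. The blind forecast of 3.0 kcal/mol for the gap by which the amino member would lie below the other, both barriers taken in electronic energy at B3LYP-D3/TZVP in the gas phase (above the reactant as the data set optimised it on its own), came out 6.9 kcal/mol too small. Set side by side, the barrier in electronic energy at B3LYP-D3/TZVP in the gas phase (above the reactant as the data set optimised it on its own) of the hydroxy member lies 9.9 kcal/mol above that of the amino member.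

Now the two saddle points. For what follows, the charges are IAO charges and the bond orders are of Wiberg's kind, in the IAO basis, at B3LYP-D3(BJ)/def2-SVP on the data set's geometries. The new bond is at C6, next to the varied group. In the hydroxy case, C4-C6 is further along than C4-C7 at the transition state of the hydroxy member. In the amino case, C4-C6 is further along than C4-C7 at the transition state of the amino member. As to position, the transition state is central in both members. The optimised structures have C6 with a charge of -0.21 e at the transition state of the hydroxy member and C6 with a charge of -0.19 e at the transition state of the amino member. For the other quantities, the two members are about the same in the mean share of their change in bond order that the two forming and breaking bonds have made, the charge on C4 and the charge on C7, all at the transition state. On how evenly the bonds change: the synchronicity at the transition state of the amino member, 0.43, is smaller than that at the transition state of the hydroxy member, 0.50. For the product side, the reaction energy in electronic energy at B3LYP-D3/TZVP in the gas phase (between the molecules of the two sides, each as the data set optimised it on its own) for the hydroxy member, 12.5 kcal/mol, is lower than that for the amino member, 14.3 kcal/mol.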